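Study notes, starting with the groups on the reacting atoms as drawn: `[CH2:7]=[O+:4][O-:9].O=C1CCC[CH:8]=[C:1]1F>>O=C1CCC[C@@H:8]2[CH2:7][O:4][O:9][C@:1]12F`. As drawn, from left to right, this step is a 1,3-dipolar cycloaddition of a carbonyl oxide to an alkene. The carbonyl oxide is a chain of three heavy atoms: C7 carries two hydrogens and a double bond to O4, O4 carries the formal positive charge, and O9, at the other end, carries the formal negative charge. The alkene is a six-membered ring ketone with the C8-C1 double bond inside the ring. C1 carries fluorine and is bonded to the carbonyl carbon. C8 carries one hydrogen and is bonded to a ring methylene. The right side is one molecule, a fused bicyclic peroxide. C7-C8 forms and O9-C1 forms, and these are the two new bonds. C7-O4 drops to a single bond, C8-C1 drops to a single bond, and both formal charges are gone. The new five-membered ring runs through C7, O4, O9, C1 and C8, and it shares the C8-C1 bond with the six-membered ring. C7 is now a methylene between C8 and O4. C1 carries fluorine, O9, C8 and the carbonyl carbon; C8 carries hydrogen, C7, C1 and the ring methylene. Both are drawn as defined stereocentres. All energies are electronic energies in the gas phase; the geometries come from B3LYP-D3(BJ)/def2-SVP and stay the same at both levels; by reaction energy is meant the difference between the separate, relaxed molecules of the two sides. This step's reaction energy is -69.9 kcal/mol at B3LYP-D3(BJ)/def2-SVP and -73.7 kcal/mol at ωB97M-V/def2-TZVP; that is a shift of -3.8 kcal/mol. For this class (241 counted steps), the same change of level shifts the reaction energy by -4.2 kcal/mol in the median, by -5.1 kcal/mol to -3.0 kcal/mol in eight of ten; this step, one of those counted, lies inside that span. Given a further step of the class, take 4.2 kcal/mol off the value at B3LYP-D3(BJ)/def2-SVP, and the result estimates its reaction energy at ωB97M-V/def2-TZVP, usually to within 1.2 kcal/mol, that span's farthest reach from its median; the margin is on the shift between the two levels alone, not on how accurate either level is. On this step: -69.9 kcal/mol less 4.2 kcal/mol gives -74.1 kcal/mol, where ωB97M-V/def2-TZVP gives -73.7 kcal/mol, a gap of 0.4 kcal/mol, inside the margin.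

How often such an estimate holds was counted on some computed cases of the class; for further cases it may hold less often.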